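`COC(=O)[C:9](/[CH:1]=[CH:8]/COC[CH:4]=[CH2:2])=[CH2:7]`

An ester group sits on C9, and C9 also carries the methylene end C7 and the chain carbon C1. An ether link runs from C8 through a methylene, an oxygen and a second methylene to C4, and C4 is double-bonded to the terminal carbon C2. The step as drawn is `COC(=O)[C:9](/[CH:1]=[CH:8]/COC[CH:4]=[CH2:2])=[CH2:7]>>COC(=O)[C:9]1=[CH:1][C@@H:8]2COC[C@H:4]2[CH2:2][CH2:7]1`. As drawn, from left to right, this step is an intramolecular Diels-Alder reaction.

Compare the two sides and take from them only what they show. C8-C4 forms, and C7-C2 forms. C1-C9 rises to a double bond, while C8-C1, C9-C7 and C4-C2 each drop to a single bond. The drawn product holds a six-membered carbon ring fused to a five-membered ring with one oxygen.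

What should one make of this from the structures alone? The forecaster reasoned that the ether link would hold C8 and C4 close from the outset. It expected C8-C4 to change before C7-C2. The forecaster argued that a plain alkene C4-C2 should keep the path in one stage. It thought the transition state would be central, roughly midway between the reactant and the product. The forecaster judged that the plain alkene and the tether would raise the barrier above that of a case with no tether.

Each of these claims needs checking against the calculation. From here on, unless the sentence names something else, read every energy as electronic energy at B3LYP-D3(BJ)/def2-SVP in the gas phase and every barrier as measured from the minimum at the reactant end of the path. Bond orders are Wiberg bond orders in the IAO basis.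

Start with the atoms: how far is C8 from C4, and C7 from C2, on the climb? In the calculation, once 3% of the stretch of the path in which the bonds change lies behind, the electronic energy at B3LYP-D3(BJ)/def2-SVP in the gas phase has come to 8.1 kcal/mol above the minimum at the reactant end of the path; C8-C4 measures 2.63 Å (bond order 0.06), C7-C2 measures 2.78 Å (0.06).

How many stages does the path pass through, judged by C8-C4 and C7-C2? The blind forecast that the path would run in one stage holds: along the path the bonds change in one stage.

Do C8-C4 and C7-C2 then change together, or one after the other? C8-C4 reaches half of its change at 57% of the stretch of the path in which the bonds change, and C7-C2 reaches half of its change at 53% of that stretch. The blind forecast that C8-C4 would change before C7-C2 along the path stays open: the calculation does not settle it.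

Where, then, does the saddle point lie? The transition state lies at 44% of the stretch of the path in which the bonds change. The blind forecast that the transition state would be central does not hold: early or late is judged here by the bond orders: on average the two forming bonds have come 32% of their way at the transition state (early under 40%, late over 60%), which makes it early; the place on the way, in per cent of the stretch, is a second measure.

How high is that saddle point? The calculation gives a 20.1 kcal/mol barrier above the minimum at the reactant end of the path, in electronic energy at ωB97M-V/def2-TZVP//B3LYP-D3(BJ)/def2-SVP in the gas phase. Beside it stands a 15.2 kcal/mol barrier above the minimum at the reactant end of the path, in electronic energy at B3LYP-D3(BJ)/def2-SVP in the gas phase. The blind forecast of 24.0 kcal/mol for the barrier in electronic energy above the minimum at the reactant end of the path at B3LYP-D3(BJ)/def2-SVP in the gas phase was 8.8 kcal/mol too high.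

What do C8-C4 and C7-C2 measure on the descent? Along the computed path, once 96% of the stretch of the path in which the bonds change lies behind, the electronic energy at B3LYP-D3(BJ)/def2-SVP in the gas phase has come to 26.6 kcal/mol below the minimum at the reactant end of the path; C8-C4 measures 1.68 Å (bond order 0.89), C7-C2 measures 1.66 Å (0.96). At 96% of that stretch the path is not yet at its end: the energy there lies 13.7 kcal/mol above the minimum at the product end of the path. The calculation arrives at a reaction energy of -40.3 kcal/mol between the minima at the two ends of the path, in electronic energy at B3LYP-D3(BJ)/def2-SVP in the gas phase.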